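How high is the barrier of this step, and which number should I quote for it?

Start with the drawing: `C/[C:6](=[CH:5]/[C:1](c1ccoc1)=[O:4])[O:7][CH:3]=O>>C[C:6](/[CH:5]=[C:1](/c1ccoc1)[O:4][CH:3]=O)=[O:7]`. C6 carries a methyl group and C1 carries a furan ring. C5 stands between them and bears one hydrogen. O7 links C6 to the formyl carbon C3, and O4 is the carbonyl oxygen on C1. Across the arrow, O4-C3 forms and O7-C3 breaks. C1-C5 rises to a double bond and C5-C6 drops to a single bond. C6-O7 rises to a double bond and O4-C1 drops to a single bond.

The step drawn here, read from left to right, is a 1,5-shift of an acyl group between the two oxygens of an enol ester of a 1,3-dicarbonyl compound.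

Now think as a forecaster with only the structures would. The forecaster pictured a formyl carbon bridging O7 and O4. The forecaster reasoned that the cost would lie in making C3 tetrahedral, with O7-C3 partly cleaved and O4-C3 only partly made. It thought such a shift would be moderately easy but not fast. The two sides should differ only in which carbon carries the methyl group and which the furan ring. The forecaster reasoned that the furan ring would gain more from conjugation with the carbonyl at C1 than from conjugation with the enol ester double bond. It concluded that the product should lie above the reactant.

Now for the number itself. Barriers are counted from the reactant at its lowest located minimum; unless something else is named they are given in electronic energy, in the gas phase, at ωB97M-V/def2-TZVP//B3LYP-D3(BJ)/def2-SVP. For this saddle point the calculation arrives at a barrier of 11.9 kcal/mol in electronic energy above the reactant at its lowest located minimum at ωB97M-V/def2-TZVP//B3LYP-D3(BJ)/def2-SVP in the gas phase.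

The blind forecast of 28.0 kcal/mol for the barrier in electronic energy above the reactant at its lowest located minimum at ωB97M-V/def2-TZVP//B3LYP-D3(BJ)/def2-SVP in the gas phase lies 16.1 kcal/mol over the calculated value.

Your second question is what happens when only the method changes. With the saddle point and the minima on both sides kept as optimised at B3LYP-D3(BJ)/def2-SVP, the barrier in electronic energy above the reactant at its lowest located minimum in the gas phase comes to 10.4 kcal/mol at B3LYP-D3(BJ)/def2-SVP, 13.7 kcal/mol at M06-2X/6-311+G(d,p), 13.5 kcal/mol at M06-2X/6-31G(d) and 11.9 kcal/mol at ωB97M-V/def2-TZVP. Against the level that made the geometries, going from B3LYP-D3(BJ)/def2-SVP to M06-2X/6-311+G(d,p)//B3LYP-D3(BJ)/def2-SVP, in electronic energy in the gas phase, raises the barrier, counted from the reactant at its lowest located minimum, by 3.3 kcal/mol. Likewise, going from B3LYP-D3(BJ)/def2-SVP to M06-2X/6-31G(d)//B3LYP-D3(BJ)/def2-SVP, in electronic energy in the gas phase, raises the barrier, counted from the reactant at its lowest located minimum, by 3.1 kcal/mol.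

Where does the step lead? The path ends with a reaction energy in electronic energy between the minima at the two ends of the path at ωB97M-V/def2-TZVP//B3LYP-D3(BJ)/def2-SVP in the gas phase that comes to 0.0 kcal/mol. The same two minima show a reaction energy in electronic energy between the minima at the two ends of the path at B3LYP-D3(BJ)/def2-SVP in the gas phase that comes to -0.3 kcal/mol. Another count yields a reaction energy in electronic energy between the separate, relaxed molecules of the two sides at ωB97M-V/def2-TZVP//B3LYP-D3(BJ)/def2-SVP in the gas phase that comes to 0.4 kcal/mol.

The blind forecast of 2.0 kcal/mol for the reaction energy in electronic energy between the separate, relaxed molecules of the two sides at ωB97M-V/def2-TZVP//B3LYP-D3(BJ)/def2-SVP in the gas phase lies 1.6 kcal/mol over the calculated value and counts as a hit.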